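In `CS[C:9](=[S:2])[O:8][CH2:6][CH2:1]C(=O)N(C)C>>CS[C:9]([SH:2])=[O:8].CN(C)C(=O)[CH:1]=[CH2:6]`, H1-S2 forms, H1-C1 breaks and C6-O8 breaks. As drawn, from left to right, this step is a Chugaev elimination.

What are you looking at on the left? One molecule, `CS[C:9](=[S:2])[O:8][CH2:6][CH2:1]C(=O)N(C)C`, and you can read it along its chain. A methyl group on sulfur is attached to C9, and C9 also carries a double bond to S2 and a single bond to O8. O8 links C9 to the methylene carbon C6. C6 is bonded to C1, which is a methylene carbon as well: it carries H1, one further hydrogen and the carbonyl carbon of a dimethylamide group.

Which atom takes H1? S2, the sulfur of the carbon-sulfur double bond. Which atom gives up its bond to C6? O8, and it stays on C9. So the chain comes apart between C6 and O8, while C1 loses H1. At the saddle point the reacting atoms H1, C1, C6, O8, C9 and S2 form a ring of six atoms.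

What do you hold on the right? Two molecules. In `CS[C:9](=[O:8])[SH:2]`, O8-C9 rises to a double bond, C9-S2 drops to a single bond, and S2 now bears the former H1. The methylsulfanyl group stays on C9, as drawn on both sides. In `[CH2:6]=[CH:1]C(=O)N(C)C`, C1-C6 rises to a double bond. C6 is now a terminal methylene carbon, and C1 bears one hydrogen and the dimethylamide group, which is drawn the same on both sides.

Counted from the reactant at its lowest located minimum; in this class one molecule passes through the saddle point; all at B3LYP-D3(BJ)/def2-SVP, geometries and harmonic frequencies too, as an ideal gas at 298.15 K and 1 atm. Added here are the changes in zero-point energy and thermal enthalpy and the entropy term, which is minus the temperature times the change in entropy. 37.4 kcal/mol in electronic energy, 32.9 kcal/mol in free energy: a correction of -4.5 kcal/mol. 109 reactions counted for the class: a median correction of -4.8 kcal/mol, four in five between -5.9 kcal/mol and -3.2 kcal/mol; here it lies inside that range. Among these reactions a correction of -4.8 kcal/mol brought the electronic barrier to the one in free energy, within a margin of 1.6 kcal/mol, in at least four cases in five. For this reaction the median correction gives 32.6 kcal/mol, the computed barrier 32.9 kcal/mol: a gap of 0.3 kcal/mol, inside the margin.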